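In `C/[C:1]([C:9](N)=[O:3])=[C:4](/C)N>>C[C:1]1=[C:9](N)[O:3][C:4]1(C)N` the one bond to be made is C4-O3, and the bonds to be rewritten are C1-C4, C9-C1 and C9-O3. A carbon-oxygen bond forms, a carbon-carbon single bond becomes a double bond, a carbon-carbon double bond becomes a single bond and a carbon-oxygen double bond becomes a single bond: this step and the other members of its class, steps that start from one molecule, taken from a public data set and computed anew, share this pattern of bonds. Of a structure only the changing bonds, and which of them have an atom in common, decide on membership; 9 non-hydrogen atoms is the largest member's size. The reactant is an open-chain primary amide whose carbon-carbon double bond, C1-C4, is joined through C1 to the amide carbon C9. C1 bears a methyl group, C4 bears a methyl group and an amino group, and C9 bears an amino group and the carbonyl oxygen O3. As drawn, O3 and C4 are linked only through C9 and C1. The carbonyl oxygen O3 bonds to C4, and the new bond C4-O3 forms. C1-C4 drops to a single bond, C9-C1 rises to a double bond, and C9-O3 drops to a single bond. At the saddle point the reacting atoms C1, C9, O3 and C4 form a ring of four atoms. The product is an oxete: new in it is a four-membered ring of three carbons and one oxygen, with a double bond between C1 and C9 and with C4 now a saturated carbon bearing the ring oxygen. The geometries come from B3LYP-D3(BJ)/def2-SVP; the barriers, electronic energies in the gas phase, count from the minimum at the reactant end of the path. This step's barrier is 40.7 kcal/mol at B3LYP-D3(BJ)/def2-SVP and 39.0 kcal/mol at ωB97M-V/def2-TZVP: it moves by -1.7 kcal/mol. Among the 123 steps of its class computed alike the median move is -2.1 kcal/mol; between -4.3 kcal/mol and -0.6 kcal/mol lie eight of ten: this step lies inside that span. Here the allowance outweighs the class's median move, -2.1 kcal/mol; for a next step computed alike expect the barrier at ωB97M-V/def2-TZVP within 2.2 kcal/mol of its barrier at B3LYP-D3(BJ)/def2-SVP plus the class's median: it held in eight of ten or more of these steps. If nothing is added, this step's barrier at B3LYP-D3(BJ)/def2-SVP is 1.7 kcal/mol off the one at ωB97M-V/def2-TZVP; the class's median added gives a sum of 38.6 kcal/mol, 0.4 kcal/mol away: within the allowance. This step is one of the 123 steps counted.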